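The step as drawn is `C=C/[CH:1]=[N+:5](/C)[O-:8].O=[N+]([O-])/[CH:4]=[CH:9]/C(F)(F)F>>C=C[C@@H:1]1[N:5](C)[O:8][C@@H:4]([N+](=O)[O-])[C@@H:9]1C(F)(F)F`. On the left, C1 carries a vinyl group and a hydrogen and is double-bonded to N5, and N5 bears a methyl group and O8. The formal charges sit on this pair: positive on N5, negative on O8. In the other molecule, C4 and C9 are joined by a double bond, C4 carries a nitro group and C9 carries a trifluoromethyl group. Two new bonds must form, C1-C9 and O8-C4. C1-N5 and C9-C4 each drop to a single bond. A five-membered ring closes, made of C1, N5, O8, C4 and C9, with the vinyl, trifluoromethyl and nitro groups on its three carbons.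

The step drawn here, read from left to right, is a 1,3-dipolar cycloaddition of a nitrone to an alkene.

From the structures one would expect the exchange of two pi bonds for two sigma bonds to make the step run downhill. The forecaster expected that gain to be trimmed by a ring holding three groups on adjacent carbons. The forecaster reasoned that the nitro and trifluoromethyl groups pull density out of the alkene, which should hold the barrier down. It reasoned that leaving out thermal corrections would keep the barrier low and the energy release large.

The transition state is endo, and the reacting atoms form a ring of five atoms there. To attach numbers to this saddle point, unless something else is named, an energy here is an electronic energy at ωB97M-V/def2-TZVP on geometries from B3LYP-D3(BJ)/def2-SVP in the gas phase and a barrier is counted from the separated molecules. The calculation finds a 7.9 kcal/mol barrier at ωB97M-V/def2-TZVP//B3LYP-D3(BJ)/def2-SVP in the gas phase, in electronic energy, above the separated molecules. The blind forecast of 14.0 kcal/mol for the barrier in electronic energy above the separated molecules at ωB97M-V/def2-TZVP//B3LYP-D3(BJ)/def2-SVP in the gas phase turned out 6.1 kcal/mol too high.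

The bare electronic energy is only the starting entry among the kinds of energy. Zero-point energy is the energy of vibration that a molecule retains in its lowest vibrational state. Including that term, the climb comes out as a 9.2 kcal/mol barrier at ωB97M-V/def2-TZVP//B3LYP-D3(BJ)/def2-SVP in the gas phase, in electronic energy with zero-point energy, above the separated molecules. The next kind brings an 8.5 kcal/mol barrier at ωB97M-V/def2-TZVP//B3LYP-D3(BJ)/def2-SVP in the gas phase, in enthalpy, above the separated molecules. Free energy then enters, and the same saddle point stands behind a 23.4 kcal/mol barrier at ωB97M-V/def2-TZVP//B3LYP-D3(BJ)/def2-SVP in the gas phase, in free energy (harmonic, 1 atm), above the separated molecules. A separate handling of the low modes leads to a 23.8 kcal/mol barrier at ωB97M-V/def2-TZVP//B3LYP-D3(BJ)/def2-SVP in the gas phase, in free energy (low modes after Grimme, 1 atm), above the separated molecules. Changing the standard state instead gives a 21.5 kcal/mol barrier at ωB97M-V/def2-TZVP//B3LYP-D3(BJ)/def2-SVP in the gas phase, in free energy (harmonic, 1 M), above the separated molecules. With both changes in place, the climb comes to a 21.9 kcal/mol barrier at ωB97M-V/def2-TZVP//B3LYP-D3(BJ)/def2-SVP in the gas phase, in free energy (low modes after Grimme, 1 M), above the separated molecules.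

The path leads on to the closed ring. The ring closure comes with a -24.0 kcal/mol reaction energy at ωB97M-V/def2-TZVP//B3LYP-D3(BJ)/def2-SVP in the gas phase, in electronic energy, between the minima at the two ends of the path. The geometry method has a -15.2 kcal/mol reaction energy at B3LYP-D3(BJ)/def2-SVP in the gas phase, in electronic energy, between the minima at the two ends of the path. The two sides show a -33.8 kcal/mol reaction energy at ωB97M-V/def2-TZVP//B3LYP-D3(BJ)/def2-SVP in the gas phase, in electronic energy, between the separate, relaxed molecules of the two sides. Concerning the energy of the whole step, the blind forecast of -27.0 kcal/mol for the reaction energy in electronic energy between the separate, relaxed molecules of the two sides at ωB97M-V/def2-TZVP//B3LYP-D3(BJ)/def2-SVP in the gas phase turned out 6.8 kcal/mol too high.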